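In `C1C[O:1][CH2:5][O:4]C1>>C1C[O+:1]=[C-:5][O:4]C1.[H][H]` the reacting carbon C5 carries two hydrogens, H5a and H5b, and stands between two ring oxygens, O1 and O4.

In this step a hydrogen-hydrogen bond forms, two carbon-hydrogen bonds break and a carbon-oxygen single bond becomes a double bond; the steps of its class, steps that start from one molecule, taken from two public data sets and computed anew, all share this pattern of bonds between the same elements. In the steps of one class the same bonds change and the same ones share an atom; the members have at most 8 non-hydrogen atoms.

What is the reactant? It is a neutral saturated ring of six atoms, four carbons and two oxygens. Three of the carbons carry no label; as methylene groups they form a chain from O1 to O4, and C5 closes the ring between the two oxygens.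

Which bonds change between the named atoms? C5-H5a breaks and C5-H5b breaks in the same step, and H5a-H5b forms. O1-C5 rises to a double bond.

How many atoms does the ring of the reacting atoms hold at the saddle point? Three: C5, H5a and H5b, with O1 and O4 outside it.

What is new in the products? One is a hydrogen molecule, separate from the ring. The other is the ring with a double bond between O1 and C5, where O1 bears a formal positive charge and C5 a formal negative charge, with no hydrogen on C5 and O4 as its second neighbour.

In this class one molecule passes through the saddle point; its barriers here are measured from the minimum at the reactant end of the path, at B3LYP-D3(BJ)/def2-SVP, gas phase, on that level's own geometries and harmonic frequencies. Zero-point energy is what a molecule's vibrations keep at absolute zero; a barrier takes in its change from starting point to saddle point. This step has an electronic barrier of 82.2 kcal/mol; with zero-point energy it stands at 75.5 kcal/mol: a correction of -6.7 kcal/mol. 64 steps counted for the class: a median correction of -6.6 kcal/mol, four in five between -7.0 kcal/mol and -6.3 kcal/mol; this step's correction lies inside that range. On a further step of the class take 6.6 kcal/mol off the electronic barrier and keep a margin of 0.4 kcal/mol: that held in at least four of five counted steps. Tried on this step: 82.2 kcal/mol with 6.6 kcal/mol taken off comes to 75.6 kcal/mol; the calculation gives 75.5 kcal/mol: 0.1 kcal/mol off, inside the margin.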